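For the reaction `C/[N:5]=[NH+:4]\[C-:3](C)O.C[CH3:2]>>C[NH:5][NH:4][C:3](C)(O)[CH2:2]C`, how high is the barrier, and which of the two new bonds, N5-H2 or C3-C2, is further along at the transition state? Give the answer in the following convention. The energies are electronic energies at B3LYP-D3/TZVP in the gas phase, each side as the set optimised it, each molecule on its own: the energies and the saddle point come from the RGD1 data set, which assigned the saddle point to this reaction with a trained classifier and reports no path followed from it at a DFT level. Ours are the bond orders (Wiberg, IAO basis) and the IAO charges, at B3LYP-D3(BJ)/def2-SVP on the set's geometries.

Read the structures. In the reactant `C/[N:5]=[NH+:4]\[C-:3](C)O`, C3 bears a formal negative charge, a methyl group and a hydroxyl group; its neighbour N4 bears a formal positive charge and is doubly bonded to N5, which holds a methyl group. The other reactant is ethane, `C[CH3:2]`. In the product `C[NH:5][NH:4][C:3](C)(O)[CH2:2]C`, C3 is bonded to the ethyl carbon C2, and N5 holds the former H2. So C3-C2 forms, N5-H2 forms and C2-H2 breaks. The reacting atoms C2, C3, N4, N5 and H2 form a ring of five atoms at the transition state.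

How are these atoms spaced at the saddle point? The optimised structure has 2.53 Å for C3-C2 and 1.30 Å for N5-H2 and 1.41 Å for C2-H2 at the transition state.

How far has each bond changed there? In terms of bond order, C2-H2 stands at 51% of its change in bond order, and N5-H2 stands at 50% of its change in bond order. For the carbon-carbon bond, C3-C2 stands at 25% of its change in bond order. On the two new bonds: N5-H2 is further along than C3-C2 at the transition state.

Where does the saddle point stand between the two sides? By the computed bond orders, this is a central transition state.

How high is the climb? The calculation gives a 34.9 kcal/mol barrier above the separate reactants. What does the step yield in energy? The result is a -38.6 kcal/mol reaction energy. The back reaction faces a reverse barrier of 73.4 kcal/mol above the product.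

In short: a barrier of 34.9 kcal/mol above the separate reactants at B3LYP-D3/TZVP; N5-H2 further along than C3-C2 at the transition state.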